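`CC(=O)/[CH:5]=[N+:8](/C)[O-:9].CC(=O)N[CH:3]=[CH2:4]`

Two bonds have to be made in this step, C5-C3 and O9-C4, and the atoms at both ends of each can be found in the drawn reaction: `CC(=O)/[CH:5]=[N+:8](/C)[O-:9].CC(=O)N[CH:3]=[CH2:4]>>CC(=O)N[C@@H:3]1[C@H:5](C(C)=O)[N:8](C)[O:9][CH2:4]1`.

As drawn, from left to right, this step is a 1,3-dipolar cycloaddition of a nitrone to an alkene.

In `CC(=O)/[CH:5]=[N+:8](/C)[O-:9]` the carbon C5 carries an acetyl group and one hydrogen and is double-bonded to N8. N8 bears a methyl group and the formal positive charge, and O9, singly bonded to N8, bears the formal negative charge. In `CC(=O)N[CH:3]=[CH2:4]` the carbon C3 carries the acetamido group and is double-bonded to the methylene end C4. The new bonds join C5 to the carbon with the acetamido group, and O9 to the methylene end.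

In the drawing, C5-N8 drops to a single bond and C3-C4 drops to a single bond, while N8-O9 stands as a single bond on both sides. The product `CC(=O)N[C@@H:3]1[C@H:5](C(C)=O)[N:8](C)[O:9][CH2:4]1` holds a ring of five atoms, joined in the sequence C3, C5, N8, O9, C4. The acetamido group on C3, the acetyl group on C5 and the methyl group on N8 come through the drawn reaction unchanged. The transition state of this path is exo, with the acetamido group as the reference group, and s-trans at the carbonyl group on C5.

Two things remain open in the drawing: the height of the barrier and the place of the transition state on the path. For the numbers that address them, energies are given in electronic energy at B3LYP-D3(BJ)/def2-SVP in the gas phase and a barrier is counted from the complex of the two partners, unless something else is named. By bond order is meant the Wiberg bond order in the IAO basis, by charge the IAO charge. The path runs in one stage.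

The atoms to watch on the way are C5 and C3, with O9 and C4 beside them. For these four atoms, the point at 50% of the stretch of the path in which the bonds change has an electronic energy at B3LYP-D3(BJ)/def2-SVP in the gas phase of 23.1 kcal/mol above the complex of the two partners, with 2.28 Å for C5-C3 (bond order 0.31), 1.99 Å for O9-C4 (0.42).

How high is the barrier? For the saddle point, the calculation gives a 23.3 kcal/mol barrier at B3LYP-D3(BJ)/def2-SVP in the gas phase, in electronic energy, above the complex of the two partners. Beside it stands a 25.8 kcal/mol barrier at ωB97M-V/def2-TZVP//B3LYP-D3(BJ)/def2-SVP in the gas phase, in electronic energy, above the complex of the two partners.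

Where does the transition state lie? 54% of the stretch of the path in which the bonds change lies before the transition state. The two forming bonds have made 44% of their change in bond order at the transition state, on average: by that measure (under 40% early, over 60% late) it is central; where it lies on the way, in per cent of the stretch, is another measure.

Beyond the transition state, the bonds to look at are again C5-C3 and O9-C4. The point at 77% of the stretch of the path in which the bonds change has an electronic energy at B3LYP-D3(BJ)/def2-SVP in the gas phase of 14.8 kcal/mol above the complex of the two partners, with 1.99 Å for C5-C3 (bond order 0.63), 1.68 Å for O9-C4 (0.77).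

The path goes on beyond the point at 77% of that stretch: the energy there is still 24.5 kcal/mol above the minimum at the product end of the path. The step has a reaction energy of -9.7 kcal/mol at B3LYP-D3(BJ)/def2-SVP in the gas phase, in electronic energy, between the minima at the two ends of the path.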